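The forecaster could see the structures, the bonds that change, the level, the medium and the question, and it could see no number of the calculation. The reaction as drawn is `FC(F)(F)[C:6]([CH:4]=[C:9]=[O:2])=[O:10].CCC[CH:7]=[O:5]>>CCC[C@@H:7]1[O:10][C:6](C(F)(F)F)=[CH:4][C:9](=[O:2])[O:5]1`. The step drawn here, read from left to right, is a [4+2] cycloaddition of an alpha-oxoketene with a carbonyl compound to a 1,3-dioxin-4-one. Partner A is `[O:2]=[C:9]=[CH:4][C:6](=[O:10])C(F)(F)F`, which bears O2, C4, C6, C9 and O10, and partner B is `CCC[CH:7]=[O:5]`, which bears O5 and C7.

In partner A, C6 bears the trifluoromethyl group and the ketone oxygen O10, C4 links C6 to C9, and C9 is the central carbon of the ketene, with O2 at its end. In partner B, the aldehyde carbon C7 carries a propyl chain and O5. Two bonds form, O10-C7 and C9-O5. C6-C4 rises to a double bond, O10-C6 drops to a single bond, and C4-C9 and C7-O5 each drop to a single bond as well. The product is a six-membered ring with two ring oxygens.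

From these structures the forecaster reasoned that C9 would be an extremely electrophilic site. It reasoned that the trifluoromethyl group on C6 would drain electron density from the conjugated system and make C9 still more eager for a nucleophile. The forecaster expected O5, through a lone pair, to attack C9 readily. The forecaster thought O10 would be a poor nucleophile next to the trifluoromethyl group, and it reasoned that C7 would become a good acceptor only once O5 had started to donate. The forecaster pictured a transition state with C9-O5 clearly forming and O10-C7 still a long contact, closer to an electrostatic approach than to a bond. The forecaster argued that so activated a ketene and so exothermic a closure should hold the barrier down, and it concluded that the transition state should come early on the path. It guessed a value for the barrier above the separated molecules and a length for each forming bond.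

On the frontier orbitals of the separate partners, the gap from the HOMO of partner B to the LUMO of partner A at B3LYP-D3(BJ)/def2-SVP, 4.7 eV, is smaller than the gap from the HOMO of partner A to the LUMO of partner B at B3LYP-D3(BJ)/def2-SVP, 7.2 eV. Energy is the next question. Energies are given in electronic energy at ωB97M-V/def2-TZVP//B3LYP-D3(BJ)/def2-SVP in the gas phase, unless something else is named, and a barrier is counted from the separated molecules. For the step as a whole the calculation arrives at a reaction energy in electronic energy between the separate, relaxed molecules of the two sides at ωB97M-V/def2-TZVP//B3LYP-D3(BJ)/def2-SVP in the gas phase that comes to -32.2 kcal/mol. The path then shows a 6.6 kcal/mol barrier in electronic energy above the complex of the two partners at ωB97M-V/def2-TZVP//B3LYP-D3(BJ)/def2-SVP in the gas phase. Beside it stands a 1.0 kcal/mol barrier in electronic energy above the separated molecules at ωB97M-V/def2-TZVP//B3LYP-D3(BJ)/def2-SVP in the gas phase. The blind forecast of 12.0 kcal/mol for the barrier in electronic energy above the separated molecules at ωB97M-V/def2-TZVP//B3LYP-D3(BJ)/def2-SVP in the gas phase came out 11.0 kcal/mol too high.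

The geometry of the saddle point comes next, beginning with the bond from the ketone oxygen to the aldehyde carbon. The optimised structure has O10-C7 measuring 2.43 Å at the transition state. The forecast of 2.40 Å for O10-C7 came out 0.03 Å too short, which counts as a hit. The bond from the aldehyde oxygen to the ketene carbon appears with C9-O5 measuring 2.12 Å. The forecast of 1.85 Å for C9-O5 came out 0.27 Å too short. The path closes with O10-C7 measuring 1.43 Å at the product end of the path and C9-O5 measuring 1.38 Å.

The electrons at the saddle point are the remaining matter. By bond order is meant the Wiberg bond order in the IAO basis, by charge the IAO charge, at B3LYP-D3(BJ)/def2-SVP. Partner A shows a C6-C4 bond order of 1.19 at the transition state, an O10-C6 bond order of 1.70 and a C4-C9 bond order of 1.46. Its ketene end has an O2-C9 bond order of 2.08, and partner B has a C7-O5 bond order of 1.78. Between the two molecules, partner A has taken up 0.11 e of charge at the transition state, and partner B has given up 0.11 e of charge at the transition state.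

Now the two new bonds themselves. The saddle point carries an O10-C7 bond order of 0.07 at the transition state and a C9-O5 bond order of 0.19. O10-C7 stands at 7% of its change in bond order, and C9-O5 stands at 19% of its change in bond order. On average the two forming bonds stand at 13% of their change in bond order, and the structure has a synchronicity of 0.53 at the transition state. The blind forecast that the transition state would be early holds: the saddle point is early.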